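Question: how high does the calculation put the barrier for the addition of `[CH2:7]=[CH:8]OC` to `C/[N:3]=[N+:9](/C)[O-:1]` at each of three levels, with the structures held as optimised at one of them?

Two bonds have to be made, N3-C7 and O1-C8. In the same step, N3-N9 drops to a single bond and C7-C8 drops to a single bond. In `C/[N:3]=[N+:9](/C)[O-:1]`, N3 and N9 each carry a methyl group, N9 bears the formal positive charge, and O1, bonded to N9, bears the formal negative charge. In `CO[CH:8]=[CH2:7]`, C8 carries the methoxy group and C7 is the methylene end. The product `CO[C@@H:8]1[CH2:7][N:3](C)[N:9](C)[O:1]1` is a ring of five atoms, running C8, O1, N9, N3, C7, with a methyl group on each nitrogen and the methoxy group on C8.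

At the saddle point, the reacting atoms form a ring of five atoms, and the transition state is exo. The saddle point and the minima on both sides were optimised at B3LYP-D3(BJ)/def2-SVP in gas phase; every other level here is a single point on those geometries. What barrier does the geometry's own level give, and what reaction energy stands beside it? What do the two other levels give on the same geometries, and what shift does each bring?

Energies are given in electronic energy at B3LYP-D3(BJ)/def2-SVP in the gas phase, unless something else is named, and a barrier is counted from the separated molecules. For the exo saddle point, the calculation gives a 21.4 kcal/mol barrier in electronic energy above the separated molecules at B3LYP-D3(BJ)/def2-SVP in the gas phase. The step as a whole comes with a reaction energy in electronic energy between the separate, relaxed molecules of the two sides at B3LYP-D3(BJ)/def2-SVP in the gas phase that comes to -17.8 kcal/mol.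

Next comes the level that exchanges the basis set alone, with the structures left untouched. What does it make of the step? On those geometries, the calculation yields a 20.7 kcal/mol barrier in electronic energy above the separated molecules at B3LYP-D3(BJ)/6-31G(d)//B3LYP-D3(BJ)/def2-SVP in the gas phase. Beside it stands a reaction energy in electronic energy between the separate, relaxed molecules of the two sides at B3LYP-D3(BJ)/6-31G(d)//B3LYP-D3(BJ)/def2-SVP in the gas phase that comes to -19.6 kcal/mol. Set against B3LYP-D3(BJ)/def2-SVP, B3LYP-D3(BJ)/6-31G(d)//B3LYP-D3(BJ)/def2-SVP moves the barrier, counted from the separated molecules, by 0.7 kcal/mol, which counts as about the same, both in electronic energy in the gas phase.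

The last level keeps that basis set and leaves out the dispersion term, again on the same geometries. Here the computed result is a 27.5 kcal/mol barrier in electronic energy above the separated molecules at B3LYP/6-31G(d)//B3LYP-D3(BJ)/def2-SVP in the gas phase. Beside it stands a reaction energy in electronic energy between the separate, relaxed molecules of the two sides at B3LYP/6-31G(d)//B3LYP-D3(BJ)/def2-SVP in the gas phase that comes to -13.7 kcal/mol. Set against B3LYP-D3(BJ)/def2-SVP, B3LYP/6-31G(d)//B3LYP-D3(BJ)/def2-SVP raises the barrier, counted from the separated molecules, by 6.1 kcal/mol, both in electronic energy in the gas phase.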